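The tert-butyl member: `CC(C)(C)C[C:8]1([Cl:3])[N:1]=[N:6]1>>CC(C)(C)C[C:8][Cl:3].[N:1]#[N:6]`

The methoxycarbonyloxy member: `COC(=O)OC[C:8]1([Cl:3])[N:1]=[N:6]1>>COC(=O)OC[C:8][Cl:3].[N:1]#[N:6]`

The pair shown is made of two reactions of a single class: from left to right as drawn, a loss of dinitrogen from a diazirine to a carbene each time.

The tert-butyl member and the methoxycarbonyloxy member start from the same core: a three-membered ring of one carbon and two nitrogens, with a double bond between the nitrogens. In each, the ring carbon is C8 and the nitrogens are N1 and N6. C8 also carries the chlorine Cl3 and a methylene carbon. The left-hand side of each reaction is one molecule, the diazirine; the right-hand side is two, the carbene and dinitrogen. The C8-N1 and C8-N6 bonds are gone on the right-hand side, and the ring is open. The N1-N6 bond rises to a triple bond, and those two atoms make up a molecule of their own. C8 keeps Cl3 and the methylene carbon as its two neighbours.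

The one change from member to member is the group on that methylene carbon: a tert-butyl group, bonded through its central carbon, or a methoxycarbonyloxy group, bonded through an oxygen. In either member the group sits two bonds away from C8, with the methylene carbon between them, on both sides of the arrow.

Structures are not part of the comparison: reactants and products are the gas-phase ones in both media; a difference of 1.0 kcal/mol or less is too close to call; above that, the lower reaction energy is the more negative or less positive one; right-hand side less left-hand side, taken between the separate, relaxed molecules of the two sides: that is either member's reaction energy; the level B3LYP-D3(BJ)/def2-SVP and electronic energy are common to the four reaction energies.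

The tert-butyl member's reaction energy in the gas phase amounts to 13.7 kcal/mol, the methoxycarbonyloxy member's to 11.4 kcal/mol; the methoxycarbonyloxy member's reaction energy is the lower of the two, by 2.3 kcal/mol.

In a conductor-like polarizable continuum model of acetonitrile the reaction energy of the tert-butyl member is 12.0 kcal/mol and that of the methoxycarbonyloxy member 9.7 kcal/mol; the two differ by 2.3 kcal/mol, with the methoxycarbonyloxy member the lower.

The difference, the methoxycarbonyloxy member's reaction energy less the tert-butyl member's, is itself a reaction energy: that of a formal exchange, the methoxycarbonyloxy member's reaction run forwards and the tert-butyl member's run backwards.

The step from the gas phase to the conductor-like model of acetonitrile changes the reaction energy of the tert-butyl member by -1.7 kcal/mol and that of the methoxycarbonyloxy member by -1.7 kcal/mol: the difference stays at -2.3 kcal/mol, the same to the tenth.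

In this class, where 75 pairs of 57 reactions are counted, the median shift of a reaction energy is 1.6 kcal/mol in size, the median change of a difference 0.3 kcal/mol; eight in ten differences change by 0.5 kcal/mol or less; of 55 pairs with a lower member in the gas phase, that member is still the lower in the conductor-like model of acetonitrile in 53, the other one in none, and the call is too close in 2; this pair was itself counted.

For one more pair from the class, the difference in the gas phase is kept as the estimate in the conductor-like model of acetonitrile, with 0.5 kcal/mol either way covering eight cases out of ten; the lower member stays the lower in 53 of 55 pairs that can be ranked; the 0.3 kcal/mol of a difference compares with 1.6 kcal/mol for a reaction energy on its own: at least double; the counts compare one setting with the other and give no verdict on the continuum model.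

In this pair the difference is the same to the tenth at both settings, within the rule's 0.5 kcal/mol; in the gas phase as in the conductor-like model of acetonitrile, the lower reaction energy belongs to the methoxycarbonyloxy member.

How often such an estimate holds was counted on some computed cases of the class; for further cases it may hold less often.

The gas-phase reaction energies are better taken from ωB97M-V/def2-TZVP, which on the same geometries gives +6.7 kcal/mol for the tert-butyl member and +5.4 kcal/mol for the methoxycarbonyloxy member.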